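What could the forecaster see, and what not? It had the two drawn structures, the list of bonds that change, the level of theory and the medium. It had no energy, no distance and no bond order from the calculation.

What do the structures say? The reactant is `[H]/N=[C:8](/N)[N:4](C)[N:9]=[C:2]=C` and the product is `[H]/N=[C:8](/N)[C:2](=C)/[N:9]=[N:4]/C`. In the reactant the amidine carbon C8 is bonded to N4, which also bears a methyl group and is bonded to N9. N9 is doubly bonded to C2, and C2 is doubly bonded to a terminal methylene carbon. In the product C8 is bonded to C2. C8-N4 breaks and C8-C2 forms. C2-N9 drops to a single bond, and N9-N4 rises to a double bond. The reacting atoms C8, N4, N9 and C2 make up a ring of four atoms at the transition state.

How did the forecaster reason toward a barrier? The forecaster reasoned that a four-membered transition state would usually be costly. It reasoned that two features should soften the cost. The forecaster thought that C2 would be electrophilic and would offer more than one pi system to the incoming carbon. The forecaster mistakenly judged that C8 would be weakly bound to N4 (in the reactant this is a conjugated, guanidine-type bond), and it thought that the departing nitrogen unit would profit from the new azo linkage. The forecaster concluded that the barrier should lie below that of a generic four-centre shift but above that of an ordinary six-centre pericyclic step.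

What did it think of the geometry? The forecaster expected the breaking bond to be stretched beyond a normal carbon-nitrogen single bond. It expected the forming bond to be somewhat longer again. The forecaster pictured an exchange in which both bonds would change side by side, and it guessed a central transition state.

What does the saddle point look like? The calculation gives C8-N4 at 1.59 Å and C8-C2 at 2.00 Å at the transition state. To read the bonding there, a convention is needed: charges are IAO charges and bond orders are Wiberg bond orders in the IAO basis, at B3LYP-D3(BJ)/def2-SVP on the data set's geometries. The calculation gives a bond order of 0.72 for C8-N4 at the transition state and a bond order of 0.46 for C8-C2. For the two bonds of the ring that stay bonded on both sides it gives a bond order of 1.22 for C2-N9 and a bond order of 1.61 for N9-N4.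

How far has each bond changed? On the breaking bond: C8-N4 stands at 34% of its change in bond order. On the forming bond: C8-C2 stands at 46% of its change in bond order. On the pair: on average the two forming and breaking bonds stand at 40% of their change in bond order.

Where does the charge sit? The calculation puts 0.30 e on C8, -0.12 e on C2 and 0.07 e on N4.

How high is the barrier? A word on convention comes before the energies: what follows is electronic energy at B3LYP-D3/TZVP in the gas phase wherever nothing else is named, with each barrier counted from the reactant as the data set optimised it on its own. The energies are the RGD1 data set's own, at B3LYP-D3/TZVP; the set assigned the saddle point to this reaction with a trained classifier and reports no path followed from it at a DFT level; bond orders and charges are ours, at B3LYP-D3(BJ)/def2-SVP on the data set's geometries. The data set lists this step in the opposite direction: the side told here as the reactant is the one that it lists as the product, and the barrier told here is counted from the data set's own energies of the saddle point and of that side. The calculation gives a barrier of 59.4 kcal/mol in electronic energy at B3LYP-D3/TZVP in the gas phase (above the reactant as the data set optimised it on its own). Between the two sides it gives a reaction energy of -4.6 kcal/mol in electronic energy at B3LYP-D3/TZVP in the gas phase (between the molecules of the two sides, each as the data set optimised it on its own). For the way back it gives a reverse barrier in electronic energy at B3LYP-D3/TZVP in the gas phase (above the product as the data set optimised it on its own) that comes to 64.1 kcal/mol.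

What became of each item of the forecast? On the barrier: the blind forecast of 33.0 kcal/mol for the barrier in electronic energy at B3LYP-D3/TZVP in the gas phase (above the reactant as the data set optimised it on its own) lies 26.4 kcal/mol under the calculated value. On the breaking bond: the blind forecast of 1.95 Å for C8-N4 at the transition state is 0.36 Å longer than the calculated value. On the forming bond: the forecast of 2.05 Å for C8-C2 is 0.05 Å longer than the calculated value and counts as a hit. On the position of the transition state: the blind forecast that the transition state would be central holds: this is a central transition state.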